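`C=[CH:1][CH2:8][C@H:6](N)[N:4](C)C`

Start with what sits where, as anyone at the bench would on seeing the drawing. C6 is the busy carbon: it carries a free amino group, the dimethylamino nitrogen N4 and one hydrogen, so two nitrogens share one carbon, and it is a stereocentre. Next to it stands C8, a plain methylene with two hydrogens. C8 links C6 to C1, and C1 is the inner carbon of a terminal vinyl group. N4 has two methyl groups and no hydrogen. The reaction as drawn is `C=[CH:1][CH2:8][C@H:6](N)[N:4](C)C>>N[CH:6]=[CH2:8].C=[CH:1][N:4](C)C`.

Reading across the arrow, one molecule gives two. `[CH2:8]=[CH:6]N` keeps the free amino group on C6, with C8 as its terminal methylene. `C=[CH:1][N:4](C)C` keeps the vinyl group of the starting material, now with N4 on C1. The bookkeeping is short. N4-C1 forms, C8-C1 breaks, C6-N4 breaks, and C6-C8 rises to a double bond. One bond forms and two break. The reacting atoms N4, C1, C8 and C6 form a ring of four atoms at the transition state.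

The forecaster reasoned that a path moving all four atoms evenly would be costly, with poor orbital overlap. It expected the molecule to lean on its free amino group instead. That group should push electrons into C6 as C6-N4 stretched, with N4 leaving and taking electron density along. The forecaster reasoned that C6-N4 would change before N4-C1. N4 would then find C1, and the electrons of C8-C1 would shift toward C6 to make the new double bond. The forecaster pictured one transition state with two recognisable stages along the path: stretching of C6-N4, then recombination at C1 with loss of C8-C1. It expected that transition state to lie roughly midway. The forecaster argued that separated charge with no support would keep the barrier up, and that the amino group should bring it down somewhat.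

Now for the calculation. For all that comes next, energies are given in electronic energy at B3LYP-D3(BJ)/def2-SVP in the gas phase, unless something else is named, and a barrier is counted from the minimum at the reactant end of the path. For the bonds, the bond orders are of Wiberg's kind, in the IAO basis.

Three bonds tell the story, and all three touch either N4 or C1. On the way up, check N4-C1 against C6-N4 and keep an eye on C8-C1. 26% into the stretch of the path in which the bonds change, the electronic energy at B3LYP-D3(BJ)/def2-SVP in the gas phase stands at 49.1 kcal/mol above the minimum at the reactant end of the path; N4-C1 is 1.83 Å long (bond order 0.39), C8-C1 is 1.55 Å long (0.97), C6-N4 is 1.71 Å long (0.77).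

Where does the top of the path lie? The transition state comes at 51% of the stretch of the path in which the bonds change. On the position of that saddle point, the blind forecast that the transition state would be central holds: judged by how far the bond changes have come, the transition state is central.

How high is it? The calculation gives a barrier of 69.6 kcal/mol in electronic energy above the minimum at the reactant end of the path at B3LYP-D3(BJ)/def2-SVP in the gas phase. Beside that figure stands a barrier of 74.3 kcal/mol in electronic energy above the minimum at the reactant end of the path at ωB97M-V/def2-TZVP//B3LYP-D3(BJ)/def2-SVP in the gas phase. The blind forecast of 48.0 kcal/mol for the barrier in electronic energy above the minimum at the reactant end of the path at B3LYP-D3(BJ)/def2-SVP in the gas phase lies 21.6 kcal/mol under the calculated value.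

Do the bonds change together or one after the other? Along the path N4-C1 changes before C8-C1, and along the path C8-C1 lags behind C6-N4. Turning to the two nitrogen bonds, N4-C1 and C6-N4: the blind forecast that C6-N4 would change before N4-C1 along the path has the numbers leaning against it: on the way up they put N4-C1 ahead, though not by enough on every measure for a firm call. The forecast that the path would run in two stages does not hold: the path runs in one stage.

Past the top, look at the carbon chain. The bond to read is C8-C1, with N4-C1 and C6-N4 beside it. 76% into the stretch of the path in which the bonds change, the electronic energy at B3LYP-D3(BJ)/def2-SVP in the gas phase stands at 56.7 kcal/mol above the minimum at the reactant end of the path; N4-C1 is 1.46 Å long (bond order 0.98), C8-C1 is 1.99 Å long (0.34), C6-N4 is 2.34 Å long (0.07). At 76% of that stretch the path is not yet at its end: the energy there lies 49.1 kcal/mol above the minimum at the product end of the path. The step carries a reaction energy of 7.6 kcal/mol in electronic energy between the minima at the two ends of the path at B3LYP-D3(BJ)/def2-SVP in the gas phase.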